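Look at what sits around the sulfur in `C[S@@:2]([CH2:7][CH3:9])=[N:8]C(=O)c1ccc(C(F)(F)F)cc1>>[CH2:9]=[CH2:7].C[S:2][NH:8]C(=O)c1ccc(C(F)(F)F)cc1`. S2 carries three groups: a methyl group, an ethyl group and the nitrogen N8, drawn with a double bond to sulfur. The ethyl group is attached through C7, a methylene carbon; its far end, C9, is a methyl carbon with three hydrogens, and H9 is one of them. N8 carries one substituent besides sulfur, a benzoyl group whose carbonyl carbon is bonded straight to N8, and the benzene ring of that group has a trifluoromethyl group para to the carbonyl.

The step drawn here, read from left to right, is a syn elimination of a sulfilimine over five centres, the nitrogen taking the beta hydrogen, giving an alkene and a sulfenamide.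

Which atoms do you need to watch? Five of them: H9, C9, C7, S2 and N8. What has to break? Two bonds: H9-C9, which takes H9 off the methyl end, and C7-S2, which takes the two-carbon chain off sulfur. What has to form? One new bond, H9-N8. C9-C7 rises to a double bond, and those two carbons leave as ethene, a molecule of its own. One molecule goes in and two come out. In the second product, N8 now bears the former H9, and S2, drawn as a stereocentre in the reactant, now bears only the methyl group and a single bond to N8.

Gas phase, electronic energies, barriers from the reactant at its lowest located minimum; the geometries come from B3LYP-D3(BJ)/def2-SVP. +0.8 kcal/mol: by so much this step's barrier moves from M06-2X/def2-TZVP, 36.4 kcal/mol, to ωB97M-V/def2-TZVP, 37.2 kcal/mol. In its class 95 steps are computed alike, median move +1.2 kcal/mol; eight of ten of those steps lie between +0.8 kcal/mol and +1.6 kcal/mol: this step lies at the lower edge of that span. On a next step computed alike the M06-2X/def2-TZVP barrier and the class's median together estimate the barrier that ωB97M-V/def2-TZVP would give, allowance 0.4 kcal/mol: eight of ten or more of the counted steps lay inside. Left as they are, this step's two barriers are 0.8 kcal/mol apart; after the median is added the sum, 37.6 kcal/mol, stands 0.4 kcal/mol away, within the allowance. This step is itself among the 95 steps counted.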